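`CC(C)/[CH:1]=[S+:3]/[O-:9].O=C[CH:6]=[CH2:4]`

Five atoms, C1, S3, O9, C6 and C4, make up the ring in which the bonds change, in the reaction `CC(C)/[CH:1]=[S+:3]/[O-:9].O=C[CH:6]=[CH2:4]>>CC(C)[C@@H:1]1[S:3][O:9][C@H:6](C=O)[CH2:4]1`. As drawn, from left to right, this step is a 1,3-dipolar cycloaddition of a sulfine (a thiocarbonyl oxide) to an alkene. C1-C4 and O9-C6 form, while C1-S3 and C4-C6 each drop to a single bond. The transition state between the two ends is endo, with the aldehyde carbonyl group s-trans to the reacting C4-C6 double bond.

What has to be known before anyone quotes the barrier of this step? Which kind of energy is meant, and from which starting point is the height counted? Energies are given in electronic energy at ωB97M-V/def2-TZVP//B3LYP-D3(BJ)/def2-SVP in the gas phase, unless something else is named, and a barrier is counted from the separated molecules. The calculation assigns the step a barrier of 19.0 kcal/mol in electronic energy above the separated molecules at ωB97M-V/def2-TZVP//B3LYP-D3(BJ)/def2-SVP in the gas phase.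

That height belongs to motionless nuclei, and a sceptic asks what the vibrations do to it. Zero-point motion brings the step to a barrier of 20.5 kcal/mol in electronic energy with zero-point energy above the separated molecules at ωB97M-V/def2-TZVP//B3LYP-D3(BJ)/def2-SVP in the gas phase. What of the thermal terms? The enthalpy stands as a barrier of 19.8 kcal/mol in enthalpy above the separated molecules at ωB97M-V/def2-TZVP//B3LYP-D3(BJ)/def2-SVP in the gas phase.

The free energy of activation is the difference in free energy between the transition state and the starting point, the quantity that enters the rate constant of a step. The harmonic treatment puts it at a barrier of 33.3 kcal/mol in free energy (harmonic, 1 atm) above the separated molecules at ωB97M-V/def2-TZVP//B3LYP-D3(BJ)/def2-SVP in the gas phase. Does the handling of the low modes matter? Treating them after Grimme leaves a barrier of 33.8 kcal/mol in free energy (low modes after Grimme, 1 atm) above the separated molecules at ωB97M-V/def2-TZVP//B3LYP-D3(BJ)/def2-SVP in the gas phase. The standard state also has to be named. The harmonic route then ends at a barrier of 31.4 kcal/mol in free energy (harmonic, 1 M) above the separated molecules at ωB97M-V/def2-TZVP//B3LYP-D3(BJ)/def2-SVP in the gas phase. The route after Grimme ends at a barrier of 31.9 kcal/mol in free energy (low modes after Grimme, 1 M) above the separated molecules at ωB97M-V/def2-TZVP//B3LYP-D3(BJ)/def2-SVP in the gas phase.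

Is the separated pair the right zero, though? The two partners also form a complex, and that minimum is a starting point of its own. Counted from there, the step has a barrier of 20.4 kcal/mol in electronic energy above the complex of the two partners at ωB97M-V/def2-TZVP//B3LYP-D3(BJ)/def2-SVP in the gas phase. The same complex as zero brings a barrier of 25.5 kcal/mol in free energy (harmonic, 1 M) above the complex of the two partners at ωB97M-V/def2-TZVP//B3LYP-D3(BJ)/def2-SVP in the gas phase.

How far apart do the two zeros lie at the level of the geometries? Counted from the complex of the two partners the barrier in electronic energy at B3LYP-D3(BJ)/def2-SVP in the gas phase is 4.2 kcal/mol higher than counted from the separated molecules. Keep basis-set superposition in mind: with a double-zeta basis, partners that sit close use each other's basis functions, so the complex and the saddle point both come out a few kcal/mol too low relative to the separated molecules.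

Where does the step lead? The path has a reaction energy of -32.6 kcal/mol in electronic energy between the minima at the two ends of the path at ωB97M-V/def2-TZVP//B3LYP-D3(BJ)/def2-SVP in the gas phase. The calculation finds a reaction energy of -38.6 kcal/mol in electronic energy between the minima at the two ends of the path at B3LYP-D3(BJ)/def2-SVP in the gas phase.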